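Student: In `C[C:8](OC[CH:1]=[O:7])([OH:4])[CH:3]=O>>C[C:8](OC[CH:1]([OH:7])[CH:3]=O)=[O:4]`, which bonds have to change, how far has each come at the saddle point, and how high is the barrier?

Tutor: Read the drawn reactant `C[C:8]([OH:4])([CH:3]=O)OC[CH:1]=[O:7]` before anything else. C8 carries four groups: a methyl group, the hydroxyl group made of O4 and H4, an ether oxygen, and the formyl carbon C3. The ether oxygen is joined through a methylene group to C1, and C1 is an aldehyde carbon with O7 as its carbonyl oxygen. Now set the product `C[C:8](=[O:4])OC[CH:1]([OH:7])[CH:3]=O` beside it. There C3 is bonded to C1, and the former H4 sits on O7. So C1-C3 forms and O7-H4 forms, while C8-C3 breaks and O4-H4 breaks. C8-O4 rises to a double bond, which makes C8 the carbonyl carbon of an ester, and C1-O7 drops to a single bond. Count the reacting atoms round: C8, O4, H4, O7, C1 and C3 form a ring of six atoms at the transition state.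

What would one say from the structures alone? A forecaster who saw no number reasoned that loss of the proton from O4 would let O4 take on carbonyl character and push C3 off C8. It reasoned that C8 should give up its substituent readily once the proton begins to leave. It thought that C1 would resist becoming tetrahedral until the proton has largely arrived on O7. The forecaster concluded that C8-C3 would be stretched beyond the partly made C1-C3, and that C8-C3 would be the further along of the two. On the barrier, the forecaster argued that the hydroxyl assist and the gain in making an ester should keep the cost down, but that four bonds reorganising at once around a distorted migrating formyl group would keep it from being small.

Now the picture at the saddle point. The calculation gives C1-C3 at 2.01 Å and O7-H4 at 1.37 Å and C8-C3 at 2.08 Å and O4-H4 at 1.08 Å at the transition state. On the new carbon-carbon bond: the forecast of 2.05 Å for C1-C3 came out 0.04 Å too long, which counts as a hit. On the carbon-carbon bond that is given up: the forecast of 2.20 Å for C8-C3 came out 0.12 Å too long, which counts as a hit.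

Lengths of different kinds of bond are awkward to set against each other, and bond orders help here. A word on what they are: the charges are IAO charges and the bond orders are of Wiberg's kind, in the IAO basis, at B3LYP-D3(BJ)/def2-SVP on the data set's geometries. For the formyl carbon the calculation gives a bond order of 0.36 for C8-C3 at the transition state and a bond order of 0.42 for C1-C3. In shares of the change, C8-C3 has made 62% of its change in bond order, and C1-C3 has made 44% of its change in bond order. On these two carbon-carbon bonds: the blind forecast that C8-C3 would be further along than C1-C3 at the transition state has the numbers leaning in its favour: they put C8-C3 ahead, though not by enough on every measure for a firm call. The proton is the other question. For its two bonds, O4-H4 has made 32% of its change in bond order at the transition state, and O7-H4 has made 31% of its change in bond order. By these shares O7-H4 lags behind C1-C3, so the guess that C1 would wait until the proton had largely arrived on O7 does not hold. Set against the carbon bond that breaks, C8-C3 is further along than O4-H4 at the transition state. Over the whole ring, the four forming and breaking bonds have made 42% of their change in bond order on average at the transition state, and the saddle point is central.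

Only now the energies. The convention is this: energies are given in electronic energy at B3LYP-D3/TZVP in the gas phase, unless something else is named, and a barrier is counted from the reactant as the data set optimised it on its own. The energies are the RGD1 data set's own, at B3LYP-D3/TZVP; the set assigned the saddle point to this reaction with a trained classifier and reports no path followed from it at a DFT level; bond orders and charges are ours, at B3LYP-D3(BJ)/def2-SVP on the data set's geometries. For the climb from the reactant the calculation gives a 45.9 kcal/mol barrier in electronic energy at B3LYP-D3/TZVP in the gas phase (above the reactant as the data set optimised it on its own). On the height: the blind forecast of 32.0 kcal/mol for the barrier in electronic energy at B3LYP-D3/TZVP in the gas phase (above the reactant as the data set optimised it on its own) came out 13.9 kcal/mol too low. Comparing the two sides, the calculation gives a reaction energy in electronic energy at B3LYP-D3/TZVP in the gas phase (between the molecules of the two sides, each as the data set optimised it on its own) that comes to -20.7 kcal/mol. For the way back the calculation gives a reverse barrier in electronic energy at B3LYP-D3/TZVP in the gas phase (above the product as the data set optimised it on its own) that comes to 66.6 kcal/mol.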